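Bonds to break and make in `CC(=O)[C:8]#[N+:1][O-:4].C[C:7]#[C:5]CO>>CC(=O)[c:8]1[n:1][o:4][c:5](CO)[c:7]1C`: none cut outright, two new ones, C8-C7 and O4-C5, each joining one molecule to the other.

The step drawn here, read from left to right, is a 1,3-dipolar cycloaddition of a nitrile oxide to an alkyne.

On the left stands the nitrile oxide: C8 is triple-bonded to N1, which carries the formal plus charge, and N1 is singly bonded to O4, which carries the formal minus charge. C8 also bears an acetyl group. Its partner is an alkyne with C7 triple-bonded to C5; C7 bears a methyl group and C5 a hydroxymethyl group. On the right stands one neutral molecule, an isoxazole, with no formal charges drawn: a five-membered ring of C8, N1, O4, C5 and C7, in that order. Drawn triple on the left, C8-N1 and C7-C5 stand as ring bonds on the right. The ring neighbours of the methyl-bearing C7 are the acetyl-bearing C8 and the hydroxymethyl-bearing C5.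

The energies are electronic, in the gas phase; by reaction energy is meant the difference between the separate, relaxed molecules of the two sides; one set of geometries, optimised at B3LYP-D3(BJ)/def2-SVP, serves both levels. This step's reaction energy reads -84.2 kcal/mol at B3LYP-D3(BJ)/def2-SVP and -87.0 kcal/mol at ωB97M-V/def2-TZVP; that is a shift of -2.8 kcal/mol. For this class (231 counted steps), the median shift is -3.5 kcal/mol and eight of ten fall between -4.5 kcal/mol and -2.6 kcal/mol; among those counted, this step lies inside that span. Given a further step of the class, the reaction energy at ωB97M-V/def2-TZVP is estimated as the one at B3LYP-D3(BJ)/def2-SVP less 3.5 kcal/mol, with a margin of 1.0 kcal/mol, that span's farthest reach from its median; it is the shift's spread that the margin measures: how near either level comes to the true value is another matter. This step by the rule: -84.2 kcal/mol less 3.5 kcal/mol comes to -87.7 kcal/mol, where ωB97M-V/def2-TZVP gives -87.0 kcal/mol; the two values lie 0.7 kcal/mol apart, inside the margin.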